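Look at `CNC(=O)/[CH:5]=[CH:4]/[CH2:7][CH2:3]/[CH:6]=[CH:1]/C` and ask what sits on the reacting atoms. C5 carries the methylamide carbonyl group, and C1 carries a methyl group. C4 and C5 share one double bond, C6 and C1 share the other, and the two methylene carbons C7 and C3 join these alkenes. What has to happen to reach `CNC(=O)[C@@H:5]([C@@H:1](C)[CH:6]=[CH2:3])[CH:4]=[CH2:7]`? C3-C7 breaks. C1-C5 forms. C6-C3 rises to a double bond and C7-C4 rises to a double bond. C1-C6 drops to a single bond and C4-C5 drops to a single bond. The reacting atoms form a ring of six at the transition state, in the boat shape, with the amide carbonyl group s-trans to the reacting C4-C5 double bond.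

What would you say about the energies from the drawings alone? The forecaster reasoned that the product gives up the conjugation of an alkene with the amide carbonyl. It reasoned that both alkenes end up as vinyl groups with fewer alkyl substituents, and it thought that branching would repay only a part. The reaction was therefore expected to cost energy. For the barrier, the forecaster reasoned that a boat should lie above a chair. It thought that C5 would surrender some amide conjugation on the way up, and that an energy-costing product would push the barrier up further.

Now you need a convention: what follows is electronic energy at ωB97M-V/def2-TZVP on geometries from B3LYP-D3(BJ)/def2-SVP in the gas phase wherever nothing else is named, with each barrier counted from the reactant at its lowest located minimum. On the energy of reaction, the blind forecast of 6.0 kcal/mol for the reaction energy in electronic energy between the separate, relaxed molecules of the two sides at ωB97M-V/def2-TZVP//B3LYP-D3(BJ)/def2-SVP in the gas phase came out 2.0 kcal/mol too high, which counts as a hit. How high is the climb? The computed saddle point has a barrier of 47.7 kcal/mol in electronic energy above the reactant at its lowest located minimum at ωB97M-V/def2-TZVP//B3LYP-D3(BJ)/def2-SVP in the gas phase. The blind forecast of 41.0 kcal/mol for the barrier in electronic energy above the reactant at its lowest located minimum at ωB97M-V/def2-TZVP//B3LYP-D3(BJ)/def2-SVP in the gas phase came out 6.7 kcal/mol too low. From where else can you count? Starting at the other zero, you get a barrier of 45.6 kcal/mol in electronic energy above the minimum at the reactant end of the path at ωB97M-V/def2-TZVP//B3LYP-D3(BJ)/def2-SVP in the gas phase. What do other levels say for the same structures? Side by side, keeping the structures of the saddle point and of the minima on both sides as B3LYP-D3(BJ)/def2-SVP gave them, the barrier in electronic energy above the reactant at its lowest located minimum in the gas phase is 39.6 kcal/mol at B3LYP-D3(BJ)/def2-SVP, 46.8 kcal/mol at M06-2X/6-31G(d), 43.3 kcal/mol at PBE0-D3(BJ)/def2-TZVP, 48.2 kcal/mol at ωB97X-D/def2-TZVP and 47.7 kcal/mol at ωB97M-V/def2-TZVP. Against the geometry's own level, in electronic energy in the gas phase, the change from B3LYP-D3(BJ)/def2-SVP to PBE0-D3(BJ)/def2-TZVP//B3LYP-D3(BJ)/def2-SVP raises the barrier, counted from the reactant at its lowest located minimum, by 3.6 kcal/mol. Next, in electronic energy in the gas phase, the change from B3LYP-D3(BJ)/def2-SVP to M06-2X/6-31G(d)//B3LYP-D3(BJ)/def2-SVP raises the barrier, counted from the reactant at its lowest located minimum, by 7.1 kcal/mol. Finally, in electronic energy in the gas phase, the change from B3LYP-D3(BJ)/def2-SVP to ωB97X-D/def2-TZVP//B3LYP-D3(BJ)/def2-SVP raises the barrier, counted from the reactant at its lowest located minimum, by 8.5 kcal/mol.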